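Right, the drawing comes first. `CC(=O)[C:9]#[N+:5][N-:8]C.C[C:7](C)=[N:2]C(F)(F)F>>CC(=O)[C:9]1=[N:5][N:8](C)[C:7](C)(C)[N:2]1C(F)(F)F`

I take the left molecule. C9 carries the acetyl group. C9 is drawn with a triple bond to N5, and N5 has the formal plus charge. N8 is bonded to N5, has the formal minus charge and bears a methyl group. So the left molecule offers a chain of three atoms: C9, N5, N8. C9 and N8 are the ends of that chain.

I take the right molecule. C7 bears two methyl groups. C7 is drawn with a double bond to N2. N2 bears the trifluoromethyl group. So the right molecule offers two atoms: C7 and N2.

Now I read the right side of the arrow. Each end of the chain has taken one atom of the right molecule. C9-N2 forms. N8-C7 forms. That makes two new bonds. N2-C7 drops to a single bond. C9-N5 is drawn triple on the left and double on the right. The formal charges are gone on the right. Three atoms plus two atoms give a ring of five. The acetyl group stays on C9, outside the ring. The trifluoromethyl group stays on N2, and the methyl group stays on N8. Both methyl groups stay on C7.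

As drawn, from left to right, this step is a 1,3-dipolar cycloaddition of a nitrile imine to an imine.

The drawing is settled. Now I need energies and bonds along the path. Energies are given in electronic energy at B3LYP-D3(BJ)/def2-SVP in the gas phase and a barrier is counted from the complex of the two partners, unless something else is named. Bond orders are Wiberg bond orders in the IAO basis.

I watch C9 and N2, then N8 and C7. The point at 3% of the stretch of the path in which the bonds change has an electronic energy at B3LYP-D3(BJ)/def2-SVP in the gas phase of 6.0 kcal/mol above the complex of the two partners, with 2.58 Å for C9-N2 (bond order 0.05), 2.57 Å for N8-C7 (0.07).

Where does the transition state lie? The transition state comes at 35% of the stretch of the path in which the bonds change.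

How high does it stand? The climb to it shows a barrier that comes to 9.8 kcal/mol in electronic energy above the complex of the two partners at B3LYP-D3(BJ)/def2-SVP in the gas phase. Beside it I set a barrier that comes to 12.3 kcal/mol in electronic energy above the complex of the two partners at ωB97M-V/def2-TZVP//B3LYP-D3(BJ)/def2-SVP in the gas phase.

How far have the two forming bonds changed at the transition state? At the transition state the two forming bonds stand, on average, at 23% of their change in bond order; under 40% counts as early and over 60% as late, so it is early; the per cent of the stretch measures something else, the place on the way.

I write down the shape of the path. Along the path the bonds change in one stage.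

I go on beyond the transition state and return to C9 with N2 and N8 with C7. The point at 49% of the stretch of the path in which the bonds change has an electronic energy at B3LYP-D3(BJ)/def2-SVP in the gas phase of 7.7 kcal/mol above the complex of the two partners, with 1.99 Å for C9-N2 (bond order 0.45), 2.17 Å for N8-C7 (0.34). The path goes on beyond the point at 49% of that stretch: the energy there is still 48.0 kcal/mol above the minimum at the product end of the path. The calculation finds a reaction energy that comes to -40.3 kcal/mol in electronic energy between the minima at the two ends of the path at B3LYP-D3(BJ)/def2-SVP in the gas phase.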